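`CC[C-:9]([CH:3]=[CH2:5])[N+:2]#[C:1]C`

Look at C1-C5, C9-C3 and C3-C5 in `CC[C-:9]([CH:3]=[CH2:5])[N+:2]#[C:1]C>>CC[C:9]1=[CH:3][CH2:5][C:1](C)=[N:2]1`. As drawn, from left to right, this step is a 1,5-electrocyclisation of a C-vinyl nitrile ylide. What do you have in the reactant? Read it as an open chain of five atoms: C5, C3, C9, N2, C1. C5 is the methylene end of the vinyl group and C3 is its inner carbon, bearing one hydrogen, and the two are joined by a double bond. C9 carries three things: the vinyl group through C3, an ethyl group, and N2. It also bears the formal negative charge. N2 bears the formal positive charge and is joined to C1 by a triple bond, and C1 carries a methyl group. Which atoms are the ends of that chain? They are C5 and C1. C1-C5 forms: it is the one new bond of the step, and no bond is drawn as breaking. Then C3-C5 drops to a single bond and C9-C3 rises to a double bond. And C9-N2? You see it drawn as a single bond on both sides of the arrow. What is new in the product? A five-membered ring, neutral as drawn. Inside it C5 is a methylene carbon bonded to C1, and C1 bears its methyl group and a double bond to N2, while the ethyl group stays on C9. Gas phase, electronic energies, barriers from the reactant at its lowest located minimum; the geometries come from B3LYP-D3(BJ)/def2-SVP. Between M06-2X/def2-TZVP and ωB97M-V/def2-TZVP this step's barrier moves by -3.2 kcal/mol: from 13.6 kcal/mol to 10.4 kcal/mol. The 66 steps of its class computed alike show -2.8 kcal/mol in the median for that change, eight of ten between -3.2 kcal/mol and -2.6 kcal/mol: this step lies at the lower edge of that span. The barrier at M06-2X/def2-TZVP with the class's median added came within 0.4 kcal/mol of the barrier at ωB97M-V/def2-TZVP in eight of ten or more of these steps: allow for as much on a next step of the class. For this step the sum is 10.8 kcal/mol and the barrier at ωB97M-V/def2-TZVP 10.4 kcal/mol: 0.4 kcal/mol apart, within the allowance; with nothing added the two barriers lie 3.2 kcal/mol apart; this step is one of the 66 steps counted.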